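The question is which bonds have to be made and broken in `C[C:4]1=[CH:1][C@H:7]2[C:8](=O)[O:2][C@@H:3]1[CH:10]=[C:11]2c1ccco1>>C[c:4]1[cH:1][cH:7][c:11](-c2ccco2)[cH:10][cH:3]1.O=[C:8]=[O:2]`, and how high the barrier of this step is.

As drawn, from left to right, this step is a retro-Diels-Alder loss of carbon dioxide from the bicyclic adduct of a 2-pyrone and an alkyne.

Two bonds have to be broken, C7-C8 and C3-O2, and no pair of atoms that stands apart in the reactant is joined in the products; every other change is a change of bond order between atoms already bonded. The reactant is a bicycle with two bridgehead carbons, C7 and C3, each bearing one hydrogen. Three bridges of two atoms run between these bridgeheads, and any two of them close a six-membered ring. One bridge is made of C1 and C4, joined by a double bond; C1 bears a hydrogen and C4 a methyl group. Another is made of C10 and C11, also joined by a double bond; C10 bears a hydrogen, and C11 bears a furan ring, attached through the carbon next to the furan oxygen. The remaining bridge is the lactone: C8 is a carbonyl carbon bound to C7, and O2 is the ring oxygen bound to C3.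

C7-C8 and C3-O2 break, and C8 and O2 leave with the carbonyl oxygen as carbon dioxide, in which O2-C8 rises to a double bond. C7-C1, C7-C11, C4-C3 and C3-C10 gain double-bond character, and C1-C4 and C11-C10, drawn double in the reactant, give part of theirs up. What is new in the product is a benzene ring made of the six carbons C1, C4, C3, C10, C11 and C7, with the methyl group on C4 and the furan ring on C11, at opposite corners. No bond of the furan ring or the methyl group changes.

Counted from the reactant at its lowest located minimum; in this class one molecule passes through the saddle point; all at B3LYP-D3(BJ)/def2-SVP, geometries and harmonic frequencies too, as an ideal gas at 298.15 K and 1 atm. A Gibbs free energy of activation adds to the electronic barrier the changes in zero-point energy, thermal enthalpy and, times minus the temperature, entropy. This reaction's barrier: 15.1 kcal/mol in electronic energy, 13.1 kcal/mol in free energy; the correction is -2.0 kcal/mol. The entropy term alone comes to -0.4 kcal/mol: a single molecule keeps its translation and nearly all its rotation on the way to the saddle point. In the 163 reactions counted for this class the median correction is -1.9 kcal/mol, four in five from -2.2 kcal/mol to -1.5 kcal/mol; here it lies inside that range. Among these reactions a correction of -1.9 kcal/mol brought the electronic barrier to the one in free energy, within a margin of 0.4 kcal/mol, in at least four cases in five. 15.1 kcal/mol less 1.9 kcal/mol leaves 13.2 kcal/mol; computed: 13.1 kcal/mol; the gap, 0.1 kcal/mol, lies inside the margin.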